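`C=C[C:6]#[N+:5][O-:8].COB(OC)[C:9]#[CH:1]>>C=C[c:6]1[n:5][o:8][cH:1][c:9]1B(OC)OC`

`C[C:6]#[N+:5][O-:8].COB(OC)[C:9]#[CH:1]>>COB(OC)[c:9]1[c:6](C)[n:5][o:8][cH:1]1`

As drawn, from left to right, either reaction is a 1,3-dipolar cycloaddition of a nitrile oxide to an alkyne.

The vinyl member and the methyl member share one alkyne, a terminal one: C1 carries hydrogen, and C9 carries a boron atom with two methoxy groups. They also share the chain C6, N5, O8 of the nitrile oxide, with a formal positive charge on N5 and a formal negative charge on O8. In both, two bonds form: C6-C9 joins the nitrile oxide carbon to the alkyne carbon that carries boron, and O8-C1 joins the oxygen to the alkyne carbon that carries hydrogen. No bond is drawn as breaking; C6-N5 and C9-C1, triple in the reactants, become bonds of a new ring. The one group that is changed sits on C6, an atom at which a new bond forms: the vinyl member has a vinyl group there, with its own carbon-carbon double bond, and the methyl member has a methyl group. Neither group takes part in the bonds that form, and the vinyl double bond is drawn unchanged in the product. Each product is an isoxazole, a five-membered ring of the atoms C6, N5, O8, C1 and C9 in that sequence, with the changed group on C6, the boron atom and its methoxy groups on C9, and hydrogen on C1.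

The numbers compared are barriers at B3LYP-D3(BJ)/def2-SVP in the gas phase; one set of geometries, from B3LYP-D3(BJ)/def2-SVP, serves both kinds of energy, and the harmonic frequencies come from there too; gaps of 1.0 kcal/mol or less are left uncalled; the two barriers have the same kind of zero: the separated molecules; 298.15 K and 1 atm, ideal gas, are the conditions of the free energies; two freely moving molecules have become one body at the saddle point, which trades translation and rotation for vibration, and the free energy counts this trade where the electronic energy does not.

The barriers in electronic energy are 8.8 kcal/mol for the vinyl member and 8.3 kcal/mol for the methyl member; at 0.5 kcal/mol apart the two are too close to call.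

The vinyl member comes to a barrier of 21.0 kcal/mol in free energy, the methyl member to one of 18.6 kcal/mol, a gap of 2.4 kcal/mol with the methyl member as the lower.

The change from electronic energy to free energy moves the vinyl member's barrier by +12.2 kcal/mol and the methyl member's by +10.3 kcal/mol; the gap, the methyl member's barrier less the vinyl member's, goes from -0.5 kcal/mol to -2.4 kcal/mol: a move of 1.9 kcal/mol.

Over 182 counted pairs, made of 139 reactions of this class, a barrier's move has a median size of 12.2 kcal/mol, a gap's move one of 0.6 kcal/mol, and eight of ten gaps move by no more than 1.2 kcal/mol; 99 of the pairs have a gap that is called in electronic energy: in free energy the order is kept in 81 of these, turned round in 1 and too close to call in 17; this pair is one of those counted.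

For a further pair of this class, the estimate of the gap in free energy is the gap in electronic energy, to within 1.2 kcal/mol in eight cases of ten; the barriers themselves move at least twice as far: 12.2 kcal/mol in the median against 0.6 kcal/mol; none of these numbers says how accurate the harmonic treatment is.

Worked on this pair: a move of 1.9 kcal/mol, beyond the allowance of 1.2 kcal/mol; and an order that cannot be called in electronic energy is called in free energy: the lower barrier is the methyl member's.

How often such an estimate holds was counted on some computed cases of the class; for further cases it may hold less often.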